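`C[Se@@:5](=[O:7])[C:3](C)(CC1CC1)[CH3:2]`

Notes to self, for when this comes back. H2-O7 has to form, and H2-C2 and C3-Se5 have to break. One molecule goes in and two come out, as drawn: `C[Se@@:5](=[O:7])[C:3](C)(CC1CC1)[CH3:2]>>C[Se:5][OH:7].C[C:3](CC1CC1)=[CH2:2]`. As drawn, from left to right, this step is a selenoxide syn elimination.

Reading the left side atom by atom: Se5 carries a methyl group, O7 and C3. On the left O7 is doubly bonded to Se5. C3 carries Se5, C2, a methyl group and a methylene group that leads on to a three-membered carbon ring. C2 is a methyl carbon as drawn, and H2 is one of its three hydrogens. Follow the chain H2, C2, C3, Se5, O7: the two ends of that chain are the atoms that have to join.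

On the right O7 carries the former H2 and is singly bonded to Se5, which keeps its methyl group: `C[Se]O`. The other product is `[CH2:2]=[C:3](C)CC1CC1`, where C2-C3 rises to a double bond. C3 keeps its methyl group and the methylene group leading to the ring, and the ring itself is drawn alike on both sides.

For the path, two conventions. Here the level is B3LYP-D3(BJ)/def2-SVP in the gas phase, energies are told in electronic energy and a barrier is measured from the minimum at the reactant end of the path, save where something else is named. The bond orders are of Wiberg's kind, in the IAO basis.

Now the computed path, with eyes on H2, O7, C2 and Se5: at 1% of the stretch of the path in which the bonds change, the electronic energy at B3LYP-D3(BJ)/def2-SVP in the gas phase is 4.7 kcal/mol above the minimum at the reactant end of the path, with H2-O7 at 2.02 Å (bond order 0.05), H2-C2 at 1.11 Å (0.90), C3-Se5 at 2.19 Å (0.72).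

Where does the transition state lie on the way for H2? The transition state is reached at 53% of the stretch of the path in which the bonds change. For the transfer of H2 from C2 to O7 the calculation finds a barrier of 16.6 kcal/mol in electronic energy above the minimum at the reactant end of the path at B3LYP-D3(BJ)/def2-SVP in the gas phase, and beside it stands a barrier of 25.0 kcal/mol in electronic energy above the minimum at the reactant end of the path at ωB97M-V/def2-TZVP//B3LYP-D3(BJ)/def2-SVP in the gas phase.

How far have H2-O7, H2-C2 and C3-Se5 come at the transition state? The three forming and breaking bonds have made 46% of their change in bond order at the transition state, on average: by that measure (under 40% early, over 60% late) it is central; where it lies on the way, in per cent of the stretch, is another measure.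

Of the two bonds at H2, which has come further at the transition state? At the transition state, H2-C2 and H2-O7 are about equally far along.

Do H2-C2 and H2-O7 change together or one after the other? Along the path H2-C2 and H2-O7 change together.

And C3-Se5: at what point of the stretch is it half changed? C3-Se5 is half changed at 53% of the stretch of the path in which the bonds change. The path runs in one stage.

Then H2, O7, C2 and Se5 once more: at 99% of the stretch of the path in which the bonds change, the electronic energy at B3LYP-D3(BJ)/def2-SVP in the gas phase is 0.1 kcal/mol below the minimum at the reactant end of the path, with H2-O7 at 0.99 Å (bond order 0.79), H2-C2 at 1.92 Å (0.07), C3-Se5 at 2.92 Å (0.06).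

The point at 99% of that stretch is not the path's end: its energy stands 6.4 kcal/mol above the minimum at the product end of the path. The step as a whole has a -6.5 kcal/mol reaction energy in electronic energy between the minima at the two ends of the path at B3LYP-D3(BJ)/def2-SVP in the gas phase.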